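Let us put the reactant end of the path on the board, with every atom where the drawing has it: `O=[c:9]1[o:4][c:3](-c2ccccc2F)[n:6][n:2]1C1CC1`. The whole step reads `O=[c:9]1[o:4][c:3](-c2ccccc2F)[n:6][n:2]1C1CC1>>O=[C:9]=[O:4].Fc1ccccc1[C:3]#[N+:6][N-:2]C1CC1`. As drawn, from left to right, this step is a loss of carbon dioxide from a 1,3,4-oxadiazol-2(3H)-one to a nitrile imine.

We read the structures slowly. The drawn reactant holds a five-membered ring. Going round it we meet C9, O4, C3, N6 and N2. C9 carries the exocyclic carbonyl oxygen and is joined to both O4 and N2. C3 carries the fluorophenyl group, and the fluorine stands on the ring carbon next to the one bonded to C3. N2 carries the cyclopropyl group.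

Now we look across the arrow. On the right, C9 and O4 appear in carbon dioxide, with the old carbonyl oxygen. C9-O4 rises to a double bond there. The other product has C3 and N6 joined by a triple bond, a positive formal charge on N6 and a negative formal charge on N2. Comparing the two sides, we see that two bonds break, C3-O4 and N2-C9, and these two share no atom. The chain of C3, N6 and N2 stays connected.

Two conventions go on the board before we walk the path. The level is B3LYP-D3(BJ)/def2-SVP in the gas phase, the energies are given in electronic energy and a barrier is counted from the minimum at the reactant end of the path, unless something else is named. Bond orders are Wiberg bond orders in the IAO basis and charges are IAO charges. The path runs in one stage.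

Our eyes go to the two breaking bonds, C3-O4 and N2-C9: at 24% of the stretch of the path in which the bonds change, the electronic energy at B3LYP-D3(BJ)/def2-SVP in the gas phase is 41.9 kcal/mol above the minimum at the reactant end of the path, with C3-O4 at 1.95 Å (bond order 0.58), N2-C9 at 1.46 Å (0.93).

Do C3-O4 and N2-C9 change together, or one after the other? Along the path C3-O4 changes before N2-C9. C3-O4 has made half of its change by 27% of the stretch of the path in which the bonds change. N2-C9 has made half of its change by 55% of that stretch.

Where on the path does the transition state lie? 53% of that stretch lies before the transition state.

How far have the two breaking bonds come at that saddle point? At the transition state the two breaking bonds stand, on average, at 69% of their change in bond order; under 40% counts as early and over 60% as late, so it is late; the per cent of the stretch measures something else, the place on the way.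

And which of the two stands further along there? At the transition state, C3-O4 is further along than N2-C9.

We watch the same pairs of atoms once more, C3 with O4 and N2 with C9: at 53% of the stretch of the path in which the bonds change, the electronic energy at B3LYP-D3(BJ)/def2-SVP in the gas phase is 53.5 kcal/mol above the minimum at the reactant end of the path, with C3-O4 at 2.46 Å (bond order 0.12), N2-C9 at 1.68 Å (0.60).

At 53% of that stretch the path is not yet at its end: the energy there lies 13.9 kcal/mol above the minimum at the product end of the path. Next comes a reaction energy of 39.6 kcal/mol in electronic energy between the minima at the two ends of the path at B3LYP-D3(BJ)/def2-SVP in the gas phase.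

How high is the barrier on this path? The climb comes out as a 53.5 kcal/mol barrier in electronic energy above the minimum at the reactant end of the path at B3LYP-D3(BJ)/def2-SVP in the gas phase. Beside it stands a 59.9 kcal/mol barrier in electronic energy above the minimum at the reactant end of the path at ωB97M-V/def2-TZVP//B3LYP-D3(BJ)/def2-SVP in the gas phase.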